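What could the forecaster see? Only the drawn structures, the list of bonds that change, and the question. No energy, no distance, no frequency. I start from the same place.

The reactant is `C[C@:1]12C[C@H:9]1[C:4](=O)[O:3]2`. A four-membered ring holding an ester oxygen is fused to a three-membered carbon ring. C1 carries the methyl group and the ring oxygen O3. C9 carries a hydrogen and the carbonyl carbon C4. The products are `C[C:1]1=[CH:9]C1` and `O=[C:4]=[O:3]`. I read off what must happen. C9-C4 breaks. C1-O3 breaks. C1-C9 rises to a double bond, and so does C4-O3. The four reacting atoms form a ring of four.

Now the forecast. The forecaster reasoned that the carbon-oxygen bond is the weaker and more polarized of the two breaking bonds. It reasoned that the methyl group on C1 would stabilize positive charge building there as the oxygen leaves. So it expected C1-O3 to be stretched further at the saddle point than C9-C4. It expected the carbon-carbon bond to hold on until the new double bond was largely in place. On the barrier, the forecaster argued that the fused rings and the tertiary carbon should bring the barrier down from that of a simple ring of this kind. The forecaster judged that the product ring would keep part of the energy locked in. It expected both breaking bonds at intermediate extension, so it guessed a central transition state.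

I go to the geometry. I begin with a C9-C4 distance of 1.51 Å at the reactant end of the path and a C1-O3 distance of 1.46 Å. At the top the calculation gives C9-C4 at 1.74 Å and C1-O3 at 2.28 Å at the transition state. The saddle point has a single imaginary frequency of 755i cm-1.

How far has each bond gone? A convention is needed: charges are IAO charges and bond orders are Wiberg bond orders in the IAO basis, at B3LYP-D3(BJ)/def2-SVP. The calculation then says that C1-O3 stands at 83% of its change in bond order at the transition state. For the other bond, C9-C4 stands at 39% of its change in bond order. As for the sequence, along the path C1-O3 changes before C9-C4, and the path has a single stage. The oxygen is worth a look: the calculation puts -0.38 e on O3 at the reactant end of the path and -0.54 e on O3 at the transition state.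

Now the height. Another convention: barriers are counted from the minimum at the reactant end of the path; unless something else is named they are given in electronic energy, in the gas phase, at ωB97M-V/def2-TZVP//B3LYP-D3(BJ)/def2-SVP. The calculation gives a barrier of 49.8 kcal/mol in electronic energy above the minimum at the reactant end of the path at ωB97M-V/def2-TZVP//B3LYP-D3(BJ)/def2-SVP in the gas phase. Across the path it gives a reaction energy of 5.3 kcal/mol in electronic energy between the minima at the two ends of the path at ωB97M-V/def2-TZVP//B3LYP-D3(BJ)/def2-SVP in the gas phase.

I take the guesses one by one. On the carbon-carbon distance: the blind forecast of 1.80 Å for C9-C4 at the transition state came out 0.06 Å too long, which counts as a hit. On the carbon-oxygen distance: the forecast of 2.05 Å for C1-O3 came out 0.23 Å too short. On the place of the saddle point along the path: the blind forecast that the transition state would be central does not hold: this is a late transition state. On the height: the blind forecast of 30.0 kcal/mol for the barrier in electronic energy above the minimum at the reactant end of the path at ωB97M-V/def2-TZVP//B3LYP-D3(BJ)/def2-SVP in the gas phase came out 19.8 kcal/mol too low.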